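The methyl member: `C/[CH:1]=[N+:2](/C)[O-:8].NC(=O)[CH:6]=[CH2:4]>>C[C@@H:1]1[N:2](C)[O:8][CH2:4][C@H:6]1C(N)=O`. The vinyl member: `C=C/[CH:1]=[N+:2](/C)[O-:8].NC(=O)[CH:6]=[CH2:4]>>C=C[C@H:1]1[N:2](C)[O:8][CH2:4][C@@H:6]1C(N)=O`. Each of the two reactions drawn here, read from left to right, is a 1,3-dipolar cycloaddition of a nitrone to an alkene.

The methyl member and the vinyl member use the same alkene and the same reacting core. The alkene has a double bond between C6 and C4, with a carbamoyl group on C6 and two hydrogens on C4. The nitrone supplies the chain C1, N2 and O8: C1 is double-bonded to N2, N2 carries a methyl group and a formal positive charge, and O8 carries a formal negative charge. In both members, two new bonds form: C1-C6 and O8-C4. C1-N2 drops to a single bond, and C6-C4 drops to a single bond. No bond breaks as drawn, and the formal charges on N2 and O8 are gone in the products. The one changed group sits directly on C1, an atom that takes a new bond: the methyl member has a methyl group there, and the vinyl member has a vinyl group. The double bond of that vinyl group stays intact in the drawn product. Each product is an isoxazolidine, a five-membered ring of C1, N2, O8, C4 and C6. It keeps the changed group on C1, the methyl group on N2 and the carbamoyl group on C6.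

The two barriers have the same kind of zero: the separated molecules; every barrier below is an electronic energy at B3LYP-D3(BJ)/def2-SVP; both media use one set of geometries, optimised in the gas phase; a gap is called only where it is larger than 1.0 kcal/mol. The barriers in the gas phase are 3.2 kcal/mol for the methyl member and 4.7 kcal/mol for the vinyl member: the methyl member has the lower barrier, by 1.5 kcal/mol. For the methyl member the barrier in a conductor-like polarizable continuum model of toluene is 6.0 kcal/mol, for the vinyl member it is 7.6 kcal/mol: the methyl member has the lower barrier, by 1.6 kcal/mol. The change from the gas phase to the conductor-like model of toluene moves the methyl member's barrier by +2.8 kcal/mol and the vinyl member's by +2.9 kcal/mol; the gap, the vinyl member's barrier less the methyl member's, goes from +1.5 kcal/mol to +1.6 kcal/mol: a move of 0.1 kcal/mol. For the 211 pairs counted in this class, which 286 reactions make up, the median size of a barrier's move is 1.6 kcal/mol, that of a gap's move 0.3 kcal/mol; 0.5 kcal/mol or less is the move of eight gaps in ten; counted over the 136 pairs whose gap is called in the gas phase: the same order in the conductor-like model of toluene in 125, the other order in none, too close to call in 11; this pair is one of those counted. As for a further pair of this class, take the gap in the gas phase as the estimate of the gap in the conductor-like model of toluene, usually to within 0.5 kcal/mol; the barriers themselves move at least twice as far: 1.6 kcal/mol in the median against 0.3 kcal/mol; how true the continuum model is lies outside these numbers. With 0.1 kcal/mol, the move of this pair's gap lies within the allowance of 0.5 kcal/mol; and the order stands: the lower barrier is the methyl member's in the gas phase and in the conductor-like model of toluene.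

How often such an estimate holds was counted on some computed cases of the class; for further cases it may hold less often.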